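`c1ccc([C:4]#[N+:3][CH2-:6])cc1.CC(=O)[C:1]#[CH:8]`

A phenyl group sits on C4 of the nitrile ylide and an acetyl group on C1 of the alkyne, in the step drawn as `c1ccc([C:4]#[N+:3][CH2-:6])cc1.CC(=O)[C:1]#[CH:8]>>CC(=O)[C:1]1=[CH:8][C:4](c2ccccc2)=[N:3][CH2:6]1`. As drawn, from left to right, this step is a 1,3-dipolar cycloaddition of a nitrile ylide to an alkyne.

The ylide is a chain of C4, N3 and C6, with the phenyl group at its C4 end. C4 and N3 are joined by a triple bond, N3 carries a formal positive charge, and C6, a methylene end, carries a formal negative charge. The alkyne is terminal: C1 and C8 are joined by a triple bond, C8 carries one hydrogen, and the carbonyl carbon of the acetyl group is attached to C1. The product is a single neutral molecule with a five-membered ring made up of C1, C8, C4, N3 and C6. Two bonds are new on this side. C4-C8 forms between the phenyl-bearing end of the ylide and the hydrogen-bearing end of the alkyne, and C6-C1 forms between the methylene end and the acetyl-bearing carbon of the alkyne. The drawing shows no bond gone outright. C8-C1 is drawn as a double bond in the product, and N3 and C4 are likewise drawn doubly bonded there. C6 is the one ring atom outside both double bonds.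

Everything here is at B3LYP-D3(BJ)/def2-SVP in the gas phase, the geometries and harmonic frequencies too; throughout this class two molecules become one; both reaction energies are taken between the separate, relaxed molecules of the two sides, the reactant side's energy being taken off the product side's. In electronic energy the reaction energy is -98.9 kcal/mol, with zero-point energy -93.1 kcal/mol: this step's correction comes to +5.8 kcal/mol. Every vibration keeps some energy even at absolute zero, its zero-point energy; one molecule made from two has more vibrations than the two had together. Over 22,029 computed steps of every class in which two molecules become one (up to 28 non-hydrogen atoms), the median of the corrections is +4.5 kcal/mol and four in five fall between +3.4 kcal/mol and +5.6 kcal/mol; for a step whose class is not counted, that gives: electronic reaction energy plus 4.5 kcal/mol, margin 1.1 kcal/mol. That margin comes from the classes counted, most of them cycloadditions, and holds less often outside them. Counting this class alone, 296 steps give a median correction of +5.7 kcal/mol, four in five between +5.4 kcal/mol and +6.4 kcal/mol; this step's own correction lies inside that range. The reaction energy with zero-point energy of a further step of this class is estimated by its electronic reaction energy plus 5.7 kcal/mol, the margin being 0.7 kcal/mol, that range's farthest reach from its median; a margin here is on the correction alone, not on the reaction energy's own accuracy. The coarser rule, worked on this step, gives -94.4 kcal/mol where the calculation has -93.1 kcal/mol: 1.3 kcal/mol apart, outside the coarser rule's margin of 1.1 kcal/mol. By the class's rule the estimate is -98.9 kcal/mol plus 5.7 kcal/mol, or -93.2 kcal/mol: a gap of 0.1 kcal/mol to the computed -93.1 kcal/mol, inside that rule's margin of 0.7 kcal/mol; the nearer estimate is the class's.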